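`COC(=O)[C:7]1=[C:4]([N+](=O)[O-])[C@@H:2]2CC[C@H:6]1[C:9]2=[O:3]`

C2-C9 and C6-C9 are the two bonds to be broken in the reaction as drawn, `COC(=O)[C:7]1=[C:4]([N+](=O)[O-])[C@@H:2]2CC[C@H:6]1[C:9]2=[O:3]>>COC(=O)[C:7]1=[CH:6]CC[CH:2]=[C:4]1[N+](=O)[O-].[C-:9]#[O+:3]`. As drawn, from left to right, this step is a cheletropic loss of carbon monoxide from a cyclic ketone to a diene.

The reactant, `COC(=O)[C:7]1=[C:4]([N+](=O)[O-])[C@@H:2]2CC[C@H:6]1[C:9]2=[O:3]`, is a bridged bicyclic ketone with seven carbon atoms in its skeleton. Its two bridgehead carbons, C2 and C6, each bear one hydrogen, and three bridges link them. The shortest bridge is the carbonyl carbon C9 alone, with O3 doubly bonded to it. A second bridge consists of two methylene groups. The third consists of C4 and C7, joined by a double bond, and neither of these two carbons bears a hydrogen. C4 is bonded to C2 and carries the nitro group, while C7 is bonded to C6 and carries the methyl ester group. The six-membered ring made up of C2, C4, C7, C6 and the two methylene carbons is present in the reactant and remains in the product.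

C2-C9 breaks and C6-C9 breaks in the same step, and these are the two bonds that hold C9 in the skeleton. C9 leaves with O3 as `[C-:9]#[O+:3]`, and C9-O3 is drawn there as a triple bond, with a formal negative charge on C9 and a formal positive charge on O3. C4-C7 drops to a single bond, while C2-C4 and C7-C6 each rise to a double bond. The ring of `COC(=O)[C:7]1=[CH:6]CC[CH:2]=[C:4]1[N+](=O)[O-]` now holds these two double bonds on either side of C4-C7, with the nitro group on C4 and the ester group on C7.

Gas phase, electronic energies, barriers from the reactant at its lowest located minimum; the geometries come from B3LYP-D3(BJ)/def2-SVP. 31.3 kcal/mol at B3LYP-D3(BJ)/def2-SVP, 29.0 kcal/mol at B3LYP-D3(BJ)/def2-TZVP: this step's barrier moves by -2.3 kcal/mol between the two. In its class, 378 steps computed alike, the same change comes to -3.5 kcal/mol in the median and to between -4.0 kcal/mol and -2.7 kcal/mol in eight of ten: this step lies over the upper end of that span. What to allow for on a next step of this class computed alike: 0.8 kcal/mol around the barrier at B3LYP-D3(BJ)/def2-SVP with the class's median added, as in eight of ten or more of these steps. Tried on this step: 27.8 kcal/mol expected, 29.0 kcal/mol found at B3LYP-D3(BJ)/def2-TZVP: off by 1.2 kcal/mol, outside the allowance.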